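`[CoH:6]<-1(<-[P:1](c2ccccc2)(C)C)(<-[C-:3]#[O+])(<-[CH2:2]=[CH:5]1CSc1sc(nn1)NC(=O)Nc1ccc(cc1)Br)<-[C-]#[O+]`

The organic partner is a terminal alkene, C2-C5, held side-on by Co6; its inner carbon C5 carries a methylene joined through a thioether sulfur to a thiadiazole ring, which bears a urea ending in a bromophenyl group. The step reads `[CoH:6]<-1(<-[P:1](c2ccccc2)(C)C)(<-[C-:3]#[O+])(<-[CH2:2]=[CH:5]1CSc1sc(nn1)NC(=O)Nc1ccc(cc1)Br)<-[C-]#[O+]>>[Co:6](<-[P:1](c1ccccc1)(C)C)(<-[C-:3]#[O+])(<-[C-]#[O+])[CH2:2][CH2:5]CSc1sc(nn1)NC(Nc1ccc(cc1)Br)=O`. The step is a hydride shift from cobalt to the inner carbon of a bound alkene. At the start Co6 bears dimethylphenylphosphine and two carbon monoxide ligands, and the same metal also holds the hydride H6. The source of both energies and geometries is OrbMol v2, a neural network potential; OrbMol v2 approximates ωB97M-V/def2-TZVPD, and a small network trained at this level on like steps corrected geometries and energies alike. The alkene starts lined up with the bond from Co6 to H6. This is a single step of the cycle, from a complex treated as already formed. On Co6, P1 starts opposite H6, and at the end it still stands opposite H6.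

The forecaster had the drawing, the kind of step, the method and a note on the starting form, and no number. The forecaster judged the metal electron-rich but crowded, and it reasoned that hydride transfer to C5 was easy, with hydrogen moving through a nondirectional orbital and the alkene already well placed to receive it. It expected little reorganisation beyond rotation of the ligands as the five-coordinate centre relaxed to a four-coordinate alkyl. It reasoned that the phosphine, a stronger donor than carbon monoxide, weakened the bond from Co6 to H6 and pushed electron density onto the hydride, which favoured migration. Against this, it weighed the two carbon monoxide ligands drawing density away and the product losing the donation of the alkene and gaining an open site. It expected a weak agostic contact from H6 on C5 to fill that site in part and to stabilise the late part of the path. It judged that the substituent on C5 added some hindrance at the carbon receiving hydrogen, the more substituted of the pair, and it expected this to raise the barrier slightly while the remote heterocycle and urea mattered little. It foresaw a low barrier and a four-centre saddle, with H6 still tightly held by Co6 and the new bond from C5 long but already clearly engaged.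

What does the calculation give for the moving bonds? C5-H6 forms while Co6-H6 and Co6-C5 turn into an agostic contact. At the transition state C5-H6 is 1.59 Å, in the second minimum 1.23 Å, and the guess for C5-H6 in the transition state, 1.72 Å, ended up 0.13 Å too long. Co6-H6 passes from 1.47 Å through 1.50 Å at the saddle point to 1.64 Å, and the guess for Co6-H6 at the saddle point, 1.52 Å, ended up 0.02 Å too long. Co6-C5 moves from 2.18 Å through 2.13 Å in the transition structure to 2.16 Å. At the end H6 and C5 are held by Co6 in an agostic contact that is not drawn. How does the former alkene respond? In the first minimum C5-C2 is 1.37 Å, at the transition state 1.40 Å, in the second minimum 1.48 Å, and Co6-C2 moves from 2.06 Å at the saddle point to 1.97 Å in the second minimum. What do the remaining ligands on the metal do? Co6-P1 comes to 2.16 Å at the saddle point, against 2.19 Å in the first minimum and 2.13 Å in the second minimum, and Co6-C3 is 1.79 Å at the transition state, against 1.76 Å in the first minimum and 1.82 Å in the second minimum.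

What does the step cost? The scale is gas-phase electronic energy, from the starting minimum. The forward path takes a climb of 2.6 kcal/mol to the saddle point. The barrier rests on a single initial conformer. On the barrier the forecaster gave 7.0 kcal/mol, which is 4.4 kcal/mol too high. The end minus the start is -0.2 kcal/mol, too little to call one the lower. One barrier of the step, forward or back, lies near the error of the method. Electronic energies include no zero-point energy, while a hydrogen moves in this step. The complex was treated as a singlet throughout. Forms with the ligands rearranged were not computed. No other reactive group of the molecule was examined. The drawing fixed which carbon ends on cobalt, and the calculation did not choose it.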